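What happens to the atoms in this step, and what can I carry from its barrier to a further step of the same sort?

Let us read the groups at the reacting atoms off the drawing, with one molecule on each side: `[H]/N=[C:9](\C)[CH:8](C)[C-:3]=[NH2+:7]>>[H]/N=[C:9](C)/[C:3]([NH2:7])=[CH:8]/C`. This step is classed by the bonds that change in it: a carbon-carbon bond forms, a carbon-carbon bond breaks, a carbon-carbon single bond becomes a double bond and a carbon-nitrogen double bond becomes a single bond; the other members are steps that start from one molecule, taken from a public data set and computed anew, that share this pattern. In the steps of one class the same bonds change and the same ones share an atom; the members have at most 9 non-hydrogen atoms.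

In the reactant the reacting carbons form a chain, C9, C8, C3. C8 stands in the middle: it bears one hydrogen and a methyl group, and it is bonded to both C9 and C3. C9 is an imine carbon, with a methyl group of its own and a double bond to a nitrogen that bears one hydrogen. C3, at the other end of the chain, has no hydrogen and is bonded to C8 and N7 alone. It bears the formal negative charge, and its double bond joins it to N7, which bears two hydrogens and the formal positive charge. The two charges stand on neighbouring atoms, and the molecule as a whole is neutral.

Now the changes. C9-C8 breaks and C3-C9 forms, while C3-N7 drops to a single bond and C3-C8 rises to a double bond. At the saddle point C3, C8 and C9 form a ring of three atoms, and N7 lies outside it. The product has no formal charges, and N7 is now an amino group on C3.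

The two barriers are taken from the minimum at the reactant end of the path; one level serves throughout, B3LYP-D3(BJ)/def2-SVP, for geometries and harmonic frequencies too; free energies are for an ideal gas at 1 atm, 298.15 K; in this class one molecule passes through the saddle point. The Gibbs free energy of activation is the electronic barrier plus the changes in zero-point energy and thermal enthalpy, plus the entropy term, which is minus the temperature times the change in entropy. This step has an electronic barrier of 28.1 kcal/mol; in free energy it stands at 27.4 kcal/mol: a correction of -0.7 kcal/mol. 114 steps counted for the class: a median correction of -1.3 kcal/mol, four in five between -2.2 kcal/mol and -0.5 kcal/mol; this step's correction lies inside that range. For a further step of the class: its electronic barrier less 1.3 kcal/mol, margin 0.9 kcal/mol: enough in at least four of five counted steps. 28.1 kcal/mol less 1.3 kcal/mol leaves 26.8 kcal/mol; computed: 27.4 kcal/mol; the gap, 0.6 kcal/mol, lies inside the margin.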